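In the six-membered ring of `F[c:9]1nc[cH:8][n:4][n:1]1`, three nitrogen atoms stand among the ring atoms. C9 carries the fluorine atom and is bonded to N1 and to an unlabelled ring nitrogen. C8 carries a hydrogen atom and is bonded to N4 and to an unlabelled ring carbon, while N1 and N4 are bonded to each other. In the terminal alkyne `COc1ccccc1C[C:2]#[CH:3]`, C3 carries a hydrogen atom and C2 carries a methylene group; that methylene group links the alkyne to a benzene ring with a methoxy group on the carbon next to the point of attachment. The reaction as drawn is `F[c:9]1nc[cH:8][n:4][n:1]1.COc1ccccc1C[C:2]#[CH:3]>>COc1ccccc1C[c:2]1[c:9](F)nc[cH:8][cH:3]1.[N:4]#[N:1]`. Two bonds form, C9-C2 and C8-C3, and two break, C9-N1 and N4-C8. N1 and N4 leave as dinitrogen, and the product ring is six-membered with one nitrogen atom. C9 keeps its fluorine and C2 keeps its methylene group, so these two substituents stand on adjacent ring atoms of the product. The step drawn here, read from left to right, is a Diels-Alder reaction of a triazine or pyridazine with an alkyne in which dinitrogen leaves in the same kinetic step. From the saddle point the path followed at this level leads down to the aromatic ring and dinitrogen and passes the bicyclic adduct's geometry without stopping at a minimum.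

How high is the barrier to this step, how large is the reaction energy, and by how much do these numbers differ from level to level? The saddle point and the minima on both sides were optimised at B3LYP-D3(BJ)/def2-SVP, and the two further levels are single points on those structures. Unless something else is named, barriers are counted from the separated molecules and given in electronic energy, in the gas phase, at B3LYP-D3(BJ)/def2-SVP. For the level of the optimisation, the calculation arrives at a 17.6 kcal/mol barrier in electronic energy above the separated molecules at B3LYP-D3(BJ)/def2-SVP in the gas phase. The complete step, from the two reactants to the ring and dinitrogen, carries a reaction energy that comes to -102.8 kcal/mol in electronic energy between the separate, relaxed molecules of the two sides at B3LYP-D3(BJ)/def2-SVP in the gas phase.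

The first single-point calculation yields a 22.6 kcal/mol barrier in electronic energy above the separated molecules at M06-2X/def2-TZVP//B3LYP-D3(BJ)/def2-SVP in the gas phase. Going from B3LYP-D3(BJ)/def2-SVP to M06-2X/def2-TZVP//B3LYP-D3(BJ)/def2-SVP, in electronic energy in the gas phase, raises the barrier, counted from the separated molecules, by 5.0 kcal/mol. For the complete step, the same structures give a reaction energy that comes to -102.2 kcal/mol in electronic energy between the separate, relaxed molecules of the two sides at M06-2X/def2-TZVP//B3LYP-D3(BJ)/def2-SVP in the gas phase. The second single-point calculation yields a 22.0 kcal/mol barrier in electronic energy above the separated molecules at ωB97M-V/def2-TZVP//B3LYP-D3(BJ)/def2-SVP in the gas phase. For the complete step, it gives a reaction energy that comes to -103.5 kcal/mol in electronic energy between the separate, relaxed molecules of the two sides at ωB97M-V/def2-TZVP//B3LYP-D3(BJ)/def2-SVP in the gas phase. Going from B3LYP-D3(BJ)/def2-SVP to ωB97M-V/def2-TZVP//B3LYP-D3(BJ)/def2-SVP, in electronic energy in the gas phase, raises the barrier, counted from the separated molecules, by 4.4 kcal/mol.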